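`Cl[C:2]1=[CH:6][CH:1]=[CH:7]C1.CN(C)C(=O)[C:4]#[CH:9]`

I start with the ring of reacting atoms at the saddle point. It has six atoms: C2, C6, C1, C7, C4 and C9. Here is the step as drawn: `Cl[C:2]1=[CH:6][CH:1]=[CH:7]C1.CN(C)C(=O)[C:4]#[CH:9]>>CN(C)C(=O)[C:4]1=[CH:9][C@:2]2(Cl)C[C@H:7]1[CH:1]=[CH:6]2`. I read the left side now. The five-membered ring of `Cl[C:2]1=[CH:6][CH:1]=[CH:7]C1` holds C2, C6, C1, C7 and one methylene carbon. C2 carries the chlorine. C2 is double-bonded to C6, and C1 is double-bonded to C7. So the stretch of four carbons runs C2, C6, C1, C7, and its ends are C2 and C7. The alkyne `[CH:9]#[C:4]C(=O)N(C)C` holds the triple bond C9-C4. C4 carries the dimethylamide group, and C9 carries a hydrogen.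

Now the right side, `CN(C)C(=O)[C:4]1=[CH:9][C@@:2]2(Cl)[CH:6]=[CH:1][C@@H:7]1C2`. C2-C9 forms. C7-C4 forms. Those are the two new bonds. C2-C6 drops to a single bond. C1-C7 drops to a single bond. C6-C1 rises to a double bond. C9-C4 is triple on the left and double on the right. The chlorine stays on C2, and the methylene carbon now bridges C2 and C7.

As drawn, from left to right, this step is a Diels-Alder reaction with an alkyne as the dienophile. Turning an acyl group about its bond to the alkyne carbon can give more than one saddle point, and only one of them is given here, so its barrier is not shown to be the lowest; a check of eight reactions of amide, aldehyde, trifluoromethyl ketone and diester alkynes (b3lyp-d3bj with def2-svp, up to five starts each) found two to four, the two lowest about the same in height on six, close on two.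

Now the energies. How high is the saddle point? How much energy lies between the two sides? How far does each number differ from level to level? The saddle point and the minima on both sides were optimised at B3LYP-D3(BJ)/def2-SVP, and every other level here is a single-point energy on those structures. Energies are given in electronic energy at B3LYP-D3(BJ)/def2-SVP in the gas phase and a barrier is counted from the separated molecules, unless something else is named.

I begin at the geometry's own level. The calculation gives a barrier of 10.7 kcal/mol in electronic energy above the separated molecules at B3LYP-D3(BJ)/def2-SVP in the gas phase. For the step as a whole I have a -38.2 kcal/mol reaction energy in electronic energy between the separate, relaxed molecules of the two sides at B3LYP-D3(BJ)/def2-SVP in the gas phase.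

I take the other levels one at a time. What does a change of basis set alone give? Here I find a barrier of 9.8 kcal/mol in electronic energy above the separated molecules at B3LYP-D3(BJ)/6-31G(d)//B3LYP-D3(BJ)/def2-SVP in the gas phase. The step as a whole comes to a -39.7 kcal/mol reaction energy in electronic energy between the separate, relaxed molecules of the two sides at B3LYP-D3(BJ)/6-31G(d)//B3LYP-D3(BJ)/def2-SVP in the gas phase. Set against B3LYP-D3(BJ)/def2-SVP, B3LYP-D3(BJ)/6-31G(d)//B3LYP-D3(BJ)/def2-SVP moves the barrier, counted from the separated molecules, by 0.9 kcal/mol: the two values count as about the same; both barriers are in electronic energy in the gas phase.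

Next I turn to another functional with another basis set. Where does the saddle point stand now? This time the calculation yields a barrier of 10.8 kcal/mol in electronic energy above the separated molecules at PBE0-D3(BJ)/def2-TZVP//B3LYP-D3(BJ)/def2-SVP in the gas phase. The whole step then carries a -41.9 kcal/mol reaction energy in electronic energy between the separate, relaxed molecules of the two sides at PBE0-D3(BJ)/def2-TZVP//B3LYP-D3(BJ)/def2-SVP in the gas phase. Set against B3LYP-D3(BJ)/def2-SVP, PBE0-D3(BJ)/def2-TZVP//B3LYP-D3(BJ)/def2-SVP moves the barrier, counted from the separated molecules, by 0.1 kcal/mol: the two values count as about the same; both barriers are in electronic energy in the gas phase.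

One level remains, again with its own functional and its own basis set. What does it give for the same saddle point? I read a barrier of 14.2 kcal/mol in electronic energy above the separated molecules at M06-2X/6-311+G(d,p)//B3LYP-D3(BJ)/def2-SVP in the gas phase. Across the whole step there is a -37.3 kcal/mol reaction energy in electronic energy between the separate, relaxed molecules of the two sides at M06-2X/6-311+G(d,p)//B3LYP-D3(BJ)/def2-SVP in the gas phase. Set against B3LYP-D3(BJ)/def2-SVP, M06-2X/6-311+G(d,p)//B3LYP-D3(BJ)/def2-SVP raises the barrier, counted from the separated molecules, by 3.5 kcal/mol; both barriers are in electronic energy in the gas phase.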